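On seeing `[NH2:4][c:1]1[cH:6]c[nH][c:7]1O` and `O[C:7]1=[C-:1][NH2+:4][CH:6]=CN1`, the forecaster thought of a ring expansion by a shift of one carbon from carbon to nitrogen. The drawn structures show what that takes. The amino nitrogen N4 sits on C1 of the five-membered ring. N4-C6 forms and C1-C6 breaks, and a six-membered ring results in which N4 carries a formal positive charge and C1 a formal negative one. The reacting atoms C1, N4 and C6 make up a ring of three atoms at the transition state.

How costly should such a passage be? The forecaster reasoned that the stability of the five-membered ring would be lost outright as it opens. It reasoned that neither charge of the product would be well placed, and that the hydroxyl group on C7 would do nothing for a negative charge on C1. The forecaster argued that the electrons of the breaking bond would have to end up localized on C1. The forecaster concluded that the barrier should be of the kind that goes with opening such a ring to an unstabilized carbanion.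

Where on the path should the transition state lie? The forecaster held that the step would be strongly uphill, and that the transition state should therefore look like the charged product. It expected C1-C6 to be largely broken there. It expected N4-C6 to be largely formed and somewhat stretched against a normal single bond between carbon and nitrogen.

What geometry does the saddle point have? The calculation gives 1.48 Å for N4-C6 and 1.77 Å for C1-C6 at the transition state. For reference it gives a C1-C6 distance of 1.44 Å at the reactant end of the path, and an N4-C6 distance of 1.47 Å at the product end of the path. The saddle point has a single imaginary frequency of 450i cm-1, and of the stretching of the two forming and breaking bonds in the imaginary mode, C1-C6 makes up 97%.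

How far have the two bonds come? A word on terms: by bond order is meant the Wiberg bond order in the IAO basis, by charge the IAO charge, at B3LYP-D3(BJ)/def2-SVP. The calculation finds N4-C6 with a bond order of 0.85 at the transition state and C1-C6 with a bond order of 0.66. In terms of progress, N4-C6 stands at 89% of its change in bond order, while C1-C6 stands at 50% of its change in bond order. The path has a single stage, and along the path C1-C6 lags behind N4-C6.

Where does the charge go? On C1 the calculation gives -0.04 e on C1 at the reactant end of the path and -0.43 e on C1 at the transition state. On the nitrogen it gives -0.54 e on N4 at the reactant end of the path and -0.23 e on N4 at the transition state.

How high is the climb? For the energies, the level is ωB97M-V/def2-TZVP//B3LYP-D3(BJ)/def2-SVP in the gas phase and the energies are given in electronic energy, unless something else is named; a barrier is counted from the minimum at the reactant end of the path. The calculation gives a 102.5 kcal/mol barrier in electronic energy above the minimum at the reactant end of the path at ωB97M-V/def2-TZVP//B3LYP-D3(BJ)/def2-SVP in the gas phase. The step as a whole comes with a reaction energy of 70.3 kcal/mol in electronic energy between the minima at the two ends of the path at ωB97M-V/def2-TZVP//B3LYP-D3(BJ)/def2-SVP in the gas phase.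

Now the guesses, one at a time. On the place of the saddle point along the path: the blind forecast that the transition state would be late holds: this is a late transition state. On the new bond: the blind forecast of 1.75 Å for N4-C6 at the transition state came out 0.27 Å too long. On the bond that opens the ring: the forecast of 2.05 Å for C1-C6 came out 0.28 Å too long. On the height: the blind forecast of 75.0 kcal/mol for the barrier in electronic energy above the minimum at the reactant end of the path at ωB97M-V/def2-TZVP//B3LYP-D3(BJ)/def2-SVP in the gas phase came out 27.5 kcal/mol too low.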